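Read as drawn, the diene `[CH2:2]=[CH:6][C:8](=[CH2:1])Cl` carries a chlorine atom on C8, one of its two inner carbons, while the other inner carbon, C6, bears only hydrogen. Its ends, C1 and C2, are both methylene groups. The alkyne `N#C[C:9]#[C:5]C#N` is symmetric: each of its central carbons, C9 and C5, holds one cyano group. In the labelled form the step is `Cl[C:8]([CH:6]=[CH2:2])=[CH2:1].N#C[C:9]#[C:5]C#N>>N#C[C:9]1=[C:5](C#N)[CH2:1][C:8](Cl)=[CH:6][CH2:2]1`. Two bonds form, C2-C9 and C1-C5, and they close the carbon ring of the product `N#C[C:9]1=[C:5](C#N)[CH2:1][C:8](Cl)=[CH:6][CH2:2]1`. Within the diene, C2-C6 drops to a single bond, C8-C1 drops to a single bond, and C6-C8 rises to a double bond. In the other partner, C9-C5 drops to a double bond. At the saddle point the reacting atoms form a ring of six atoms.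

One saddle point, then, and one question with several parts. How high does it lie above the two molecules taken apart? Does the figure stay the same when the energy is evaluated again, on unchanged geometries, with another functional or basis set? Any answer needs a stated convention, and for this discussion energies are given in electronic energy at ωB97M-V/def2-TZVP//B3LYP-D3(BJ)/def2-SVP in the gas phase, unless something else is named, and a barrier is counted from the separated molecules.

Under that convention, the calculation places the saddle point at a barrier in electronic energy above the separated molecules at ωB97M-V/def2-TZVP//B3LYP-D3(BJ)/def2-SVP in the gas phase that comes to 16.9 kcal/mol. This figure is one of four available for the same structures: on the geometries optimised at B3LYP-D3(BJ)/def2-SVP, the saddle point's and those of the minima on both sides, the barrier in electronic energy above the separated molecules in the gas phase comes to 12.6 kcal/mol at B3LYP-D3(BJ)/def2-SVP, 16.9 kcal/mol at M06-2X/def2-TZVP, 16.4 kcal/mol at ωB97X-D/def2-SVP and 16.9 kcal/mol at ωB97M-V/def2-TZVP. The remaining point is how each value stands against that of the level used for the geometry itself. For one of the alternatives, in electronic energy in the gas phase, the change from B3LYP-D3(BJ)/def2-SVP to M06-2X/def2-TZVP//B3LYP-D3(BJ)/def2-SVP raises the barrier, counted from the separated molecules, by 4.3 kcal/mol. For another, in electronic energy in the gas phase, the change from B3LYP-D3(BJ)/def2-SVP to ωB97X-D/def2-SVP//B3LYP-D3(BJ)/def2-SVP raises the barrier, counted from the separated molecules, by 3.8 kcal/mol.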